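In `C[C:7](=[CH2:5])[CH:8]=[O:2].C1[CH:3]=[CH:6]1>>C[C:7]1=[CH:8][O:2][C@@H:6]2C[C@@H:3]2[CH2:5]1`, a methyl group sits on C7, next to the carbonyl group of C8 and O2, and a methylene carbon in a three-membered ring joins C3 and C6.

The step drawn here, read from left to right, is a hetero-Diels-Alder reaction of a heterodiene with an alkene.

What is each molecule? The molecule `[CH2:5]=[C:7](C)[CH:8]=[O:2]` is an unsaturated aldehyde. Its C7 bears the methyl group, is doubly bonded to the terminal methylene carbon C5, and is singly bonded to C8, which bears one hydrogen and is doubly bonded to O2. The four atoms C5, C7, C8 and O2 make up the heterodiene. The molecule `[CH:6]1=[CH:3]C1` is cyclopropene. Its double bond between C3 and C6 is the alkene, and each of these two carbons bears one hydrogen.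

Which bonds are new? Two bonds form. C5-C3 forms between the terminal methylene carbon and one alkene carbon. O2-C6 forms between the carbonyl oxygen and the other alkene carbon.

Which bonds change their order? C7-C8 rises to a double bond. C5-C7 drops to a single bond, C8-O2 drops to a single bond, and C3-C6 drops to a single bond. No bond breaks as drawn.

What does the product `C[C:7]1=[CH:8][O:2][C@@H:6]2C[C@@H:3]2[CH2:5]1` contain that the reactants lack? It has a six-membered ring with O2 as its one oxygen atom, and a double bond between C7 and C8 within that ring. O2 now bears C8 and C6, and C5 is a methylene link between C7 and C3. The three-membered ring remains, fused to the new ring at C3 and C6.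

On geometries from B3LYP-D3(BJ)/def2-SVP throughout: electronic energies in the gas phase, with barriers from the separated molecules. The barrier of this step: 14.5 kcal/mol at M06-2X/def2-TZVP; 14.7 kcal/mol at ωB97M-V/def2-TZVP; the move, +0.2 kcal/mol. Among the 153 steps of its class computed alike the median move is +0.4 kcal/mol; between 0.0 kcal/mol and +0.8 kcal/mol lie eight of ten: this step lies inside that span. Between M06-2X/def2-TZVP and ωB97M-V/def2-TZVP the class's median move is small, +0.4 kcal/mol: on a next step of this class computed alike it is the allowance that counts: 0.4 kcal/mol around the barrier at M06-2X/def2-TZVP with the median added, as in eight of ten or more of these steps. For this step too the sum came within the allowance: 14.9 kcal/mol, 0.2 kcal/mol from its barrier at ωB97M-V/def2-TZVP; with nothing added the two barriers lie 0.2 kcal/mol apart; this step is one of the 153 steps counted.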